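Which bonds change in the step `[CH2:2]=[S+:7][O-:9].CCC(=O)/[CH:3]=[CH:5]\C>>CCC(=O)[C@@H:3]1[O:9][S:7][CH2:2][C@@H:5]1C`, and how high is its barrier?

C2-C5 and O9-C3 have to be made, and these are the two new bonds of the step. C2-S7 drops to a single bond, and C5-C3 drops to a single bond. S7-O9 is drawn single on both sides of the arrow. No bond is drawn as breaking, so every heavy atom of both partners stays in the product.

The three-atom partner `[CH2:2]=[S+:7][O-:9]` is a short chain: the methylene end C2 stands on a double bond to S7, S7 bears the formal positive charge, and O9, joined to S7 by a single bond, bears the formal negative charge. The other partner, `CCC(=O)/[CH:3]=[CH:5]\C`, is a ketone with an ethyl group on one side of the carbonyl carbon and the alkene carbon C3 on the other. C3 is joined by a double bond to C5, and C5 bears a methyl group. The double bond is drawn cis, with the carbonyl group and the methyl group on the same side.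

Reading the labels across the arrow gives the orientation: the methylene end C2 bonds to C5, the carbon with the methyl group, and O9 bonds to C3, the carbon next to the carbonyl group. The product `CCC(=O)[C@@H:3]1[O:9][S:7][CH2:2][C@@H:5]1C` is a saturated five-membered ring, running C3, O9, S7, C2, C5 and back to C3. Its sulfur and oxygen carry no formal charge. The ketone group stands outside the ring on C3, the methyl group stands on C5, and both of these ring carbons are drawn with a defined configuration.

C2-C5 and O9-C3 belong to the same step. The transition state is exo, with the ketone's carbonyl group s-cis to the reacting C5-C3 double bond, and at it the reacting atoms form a ring of five atoms.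

Each number in a solvent rests on single points at the gas-phase geometries, in electronic energy at B3LYP-D3(BJ)/def2-SVP, and is set against the gas phase; the barrier is counted from the complex of the two partners; up to 0.5 kcal/mol counts as about the same. The calculation arrives at a barrier of 17.3 kcal/mol in the gas phase. With the conductor-like model, acetonitrile lowers the barrier by 0.4 kcal/mol; toluene lowers it by 0.2 kcal/mol: both count as about the same as in the gas phase. With SMD, acetonitrile lowers the barrier by 1.3 kcal/mol; toluene lowers it by 0.9 kcal/mol. Between the conductor-like model and SMD the barrier differs most for acetonitrile: by 0.9 kcal/mol, SMD's being the lower. The charges are IAO charges.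

The labelled atoms are the methylene carbon C2, the sulfur S7 and the oxygen O9 of the three-atom partner and the alkene carbons C3 and C5 of the ketone; C2-C5 and O9-C3 form at them, while C2-S7 and C5-C3 each drop to a single bond. At the transition state the labelled atoms bear 0.43 e less charge, signs aside, than at the reactant end of the path. Take 100 steps computed alike whose labelled atoms bear over 0.10 e less charge, signs aside, at the transition state: acetonitrile in the conductor-like model lowers the barrier in 31 of them, leaves it about the same in 35 and raises it in 34; this step is among the 35 with about the same barrier; in SMD acetonitrile lowers this step's barrier. On the same geometries the more reliable ωB97M-V/def2-TZVP gives this step a gas-phase barrier of 26.0 kcal/mol.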